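On the alkene `CS(=O)(=O)/[CH:2]=[CH:4]/C`, a methylsulfonyl group sits on C2 and a methyl group on C4, drawn trans across the double bond, and each of these two carbons carries one hydrogen. On the other partner, `[CH:1]#[N+:5][CH2-:6]`, the end carbons hold hydrogens alone: one on C1 and two on C6. Between them stands N5, which has the formal plus charge, while C6 has the formal minus charge. The product is `CS(=O)(=O)[C@@H:2]1[CH:1]=[N:5][CH2:6][C@H:4]1C`, and the whole step is drawn as `[CH:1]#[N+:5][CH2-:6].CS(=O)(=O)/[CH:2]=[CH:4]/C>>CS(=O)(=O)[C@@H:2]1[CH:1]=[N:5][CH2:6][C@H:4]1C`.

As drawn, from left to right, this step is a 1,3-dipolar cycloaddition of a nitrile ylide to an alkene.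

The two molecules become one neutral molecule with a five-membered ring made of C1, N5, C6, C4 and C2. New on the product side are two carbon-carbon bonds, C1-C2 and C6-C4. No bond is gone outright: C2-C4 drops to a single bond. C1 and N5 are joined by a triple bond in the ylide and by a double bond in the ring. The sulfonyl-bearing C2 is bonded to C1, and the methyl-bearing C4 to the methylene carbon C6. C2 and C4 are both drawn as stereocentres in the product.

One set of geometries, optimised at B3LYP-D3(BJ)/def2-SVP, serves both levels; by reaction energy is meant the difference between the separate, relaxed molecules of the two sides; the energies are electronic, in the gas phase. This step's reaction energy reads -72.5 kcal/mol at M06-2X/def2-TZVP and -75.8 kcal/mol at ωB97M-V/def2-TZVP: the reaction energy shifts by -3.3 kcal/mol. For this class (262 counted steps), the shift has a median of -3.8 kcal/mol, eight of ten from -4.3 kcal/mol to -3.4 kcal/mol; this step, one of those counted, lies over that span. As to a further step of the class, take 3.8 kcal/mol off its reaction energy at M06-2X/def2-TZVP to estimate the one at ωB97M-V/def2-TZVP, with a margin of 0.5 kcal/mol (how far the span above reaches from its median); that margin is on the change of level alone. Applied to this step, the rule turns -72.5 kcal/mol into -76.3 kcal/mol (less 3.8 kcal/mol); at ωB97M-V/def2-TZVP the calculation gives -75.8 kcal/mol; 0.5 kcal/mol apart, inside the margin; since the margin is the span's longer side, a step beyond the end nearer the median can still lie inside it.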